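`C[SiH:8](C)[CH2:1]/[CH:6]=[CH:9]/c1ccc([N+](=O)[O-])cc1>>C[SiH:8](C)[C@@H:9](c1ccc([N+](=O)[O-])cc1)[CH:6]=[CH2:1]`

`CC(C)(C)/[CH:9]=[CH:6]/[CH2:1][SiH:8](C)C>>CC(C)(C)[C@H:9]([SiH:8](C)C)[CH:6]=[CH2:1]`

As drawn, from left to right, either reaction is a 1,3-silyl shift of an allylsilane.

What stays the same in both reactions is the reacting unit of three carbons and one silicon. In each reactant, the silicon Si8 carries two methyl groups and one hydrogen and is bonded to the methylene carbon C1. C1 is bonded to C6, and C6 is joined by a double bond to C9. In both the 4-nitrophenyl member and the tert-butyl member, as drawn, the bond Si8-C9 forms and the bond Si8-C1 breaks. In the same step, C1-C6 rises to a double bond and C6-C9 drops to a single bond.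

The one group that is changed is the substituent on C9. In the 4-nitrophenyl member it is a benzene ring with a nitro group at the position opposite its link to C9. In the tert-butyl member it is a quaternary carbon bearing three methyl groups. Either group stands directly on C9, which is itself a reacting atom: the new bond to silicon forms there.

Each product is again an allylsilane. Its C9 is drawn as a stereocentre carrying one hydrogen, the dimethylsilyl group, the changed substituent and a terminal vinyl group made up of C6 and C1.

Two barriers that lie 1.0 kcal/mol or less apart count as too close to call; each structure is optimised at B3LYP-D3(BJ)/def2-SVP, and the harmonic frequencies are computed on it at the same level; either member's barrier starts from the reactant at its lowest located minimum; all barriers here come from one level, B3LYP-D3(BJ)/def2-SVP, in the gas phase; 298.15 K and 1 atm, ideal gas, are the conditions of the free energies.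

In electronic energy, the 4-nitrophenyl member has a barrier of 45.6 kcal/mol and the tert-butyl member one of 52.1 kcal/mol: the 4-nitrophenyl member has the lower one, by 6.5 kcal/mol.

For the 4-nitrophenyl member the barrier in free energy is 46.6 kcal/mol, for the tert-butyl member it is 52.7 kcal/mol; between the two lies a gap of 6.1 kcal/mol, the 4-nitrophenyl member being the lower.

Between electronic energy and free energy the two barriers move by +1.0 kcal/mol (the 4-nitrophenyl member) and +0.6 kcal/mol (the tert-butyl member): the gap (the tert-butyl member's barrier less the 4-nitrophenyl member's) goes from +6.5 kcal/mol to +6.1 kcal/mol and so moves by 0.4 kcal/mol.

Across 245 counted pairs of 186 reactions in this class, barriers move by 0.4 kcal/mol in the median, gaps by 0.3 kcal/mol, each taken without its sign; in eight of ten pairs the gap moves by 0.6 kcal/mol at most; of the 158 pairs whose gap is called in electronic energy, the order is kept in free energy by 145, turned round by none and too close to call for 13; this pair is among those counted.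

Turning to a further pair of the class, the gap in free energy is estimated as the gap in electronic energy, plus or minus 0.6 kcal/mol in eight cases of ten; against a gap's 0.3 kcal/mol, a barrier's own median move is 0.4 kcal/mol: more, but not twice as much; none of these numbers says how accurate the harmonic treatment is.

For this pair the gap's move is 0.4 kcal/mol: within the 0.6 kcal/mol of eight in ten; the 4-nitrophenyl member has the lower barrier in electronic energy and in free energy alike: the order holds.

How often such an estimate holds was counted on some computed cases of the class; for further cases it may hold less often.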